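The forecaster had what a chemist has at the start of a project: the two structures, the bonds that change, the level, the medium and the question asked. It knew which atoms end up joined. It had no energy and no distance to lean on, and it could see nothing of the top of the climb.

The reaction as drawn is `Cl/[CH:8]=[CH:5]/[CH:2]=[CH2:9].C/[CH:4]=[CH:3]/C=O>>C[C@H:4]1[C@@H:8](Cl)[CH:5]=[CH:2][CH2:9][C@@H:3]1C=O`. As drawn, from left to right, this step is a Diels-Alder reaction. Partner A is `[CH2:9]=[CH:2]/[CH:5]=[CH:8]/Cl`, which bears C2, C5, C8 and C9, and partner B is `C/[CH:4]=[CH:3]/C=O`, which bears C3 and C4.

From the drawing, C9-C3 and C8-C4 form, and a six-membered ring closes. C3-C4, C9-C2 and C5-C8 each drop to a single bond, while C2-C5 rises to a double bond. C8 carries the chlorine, C4 the methyl group and C3 the formyl group, and C9 is a bare methylene end.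

From these structures the forecaster reasoned that the formyl group should activate partner B only mildly. It expected this mild activation and the methyl group near C8 to decide the barrier, and it guessed a figure from them. On the lengths, the forecaster reasoned that the methyl group on C4 would stand close to the chlorine-bearing C8 and stretch C8-C4. It expected C9-C3, at the unsubstituted end of partner A, to be the shorter forming bond. The forecaster concluded that the transition state should be early, since the forming bonds should still be long and the step strongly exothermic.

Now for the calculation, where the path runs in one stage. The level is ωB97M-V/def2-TZVP//B3LYP-D3(BJ)/def2-SVP in the gas phase, the energies are given in electronic energy and a barrier is counted from the separated molecules, unless something else is named.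

Before any height, I want the frontier orbitals of the two partners. Partner A has the HOMO of partner A at -6.5 eV at B3LYP-D3(BJ)/def2-SVP and the LUMO of partner A at -1.2 eV at B3LYP-D3(BJ)/def2-SVP. Partner B has the HOMO of partner B at -6.9 eV at B3LYP-D3(BJ)/def2-SVP and the LUMO of partner B at -1.8 eV at B3LYP-D3(BJ)/def2-SVP. Pairing them across, the gap from the HOMO of partner B to the LUMO of partner A at B3LYP-D3(BJ)/def2-SVP, 5.7 eV, is larger than the gap from the HOMO of partner A to the LUMO of partner B at B3LYP-D3(BJ)/def2-SVP, 4.7 eV.

Next I want the cost of bending both partners into shape, and what they get back from meeting each other. The electronic distortion energy of partner A at B3LYP-D3(BJ)/def2-SVP in the gas phase, 20.5 kcal/mol, is larger than that of partner B, 12.8 kcal/mol. The 20.5 kcal/mol of electronic energy to distort partner A, the 12.8 kcal/mol of electronic energy to distort partner B and the electronic interaction energy of -21.4 kcal/mol between them add up to the barrier of 11.9 kcal/mol in electronic energy above the separated molecules at B3LYP-D3(BJ)/def2-SVP in the gas phase.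

One check on the medium belongs here: at B3LYP-D3(BJ)/def2-SVP, in electronic energy, the SMD (solvation model based on density) continuum model of acetonitrile in place of the gas phase raises the barrier, counted from the separated molecules, by 1.7 kcal/mol. A second check reads the same way: at B3LYP-D3(BJ)/def2-SVP, in electronic energy, the SMD (solvation model based on density) continuum model of toluene in place of the gas phase raises the barrier, counted from the separated molecules, by 1.4 kcal/mol.

Then comes the question every chemist asks of a new step: how high is the climb? The barrier in electronic energy above the separated molecules in the gas phase, always with the saddle point and the minima on both sides as optimised at B3LYP-D3(BJ)/def2-SVP, comes to 11.9 kcal/mol at B3LYP-D3(BJ)/def2-SVP, 16.9 kcal/mol at B3LYP-D3(BJ)/def2-TZVP, 15.6 kcal/mol at M06-2X/6-311+G(d,p), 16.1 kcal/mol at ωB97X-D/def2-SVP and 18.9 kcal/mol at ωB97M-V/def2-TZVP. The blind forecast of 22.5 kcal/mol for the barrier in electronic energy above the separated molecules at ωB97M-V/def2-TZVP//B3LYP-D3(BJ)/def2-SVP in the gas phase lies 3.6 kcal/mol over the calculated value. In the overall balance, the step has a reaction energy of -42.8 kcal/mol in electronic energy between the separate, relaxed molecules of the two sides at ωB97M-V/def2-TZVP//B3LYP-D3(BJ)/def2-SVP in the gas phase.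

Then the part a chemist draws: the two new bonds. The optimised structure has a C9-C3 distance of 2.39 Å at the transition state. The forecast of 2.20 Å for C9-C3 is 0.19 Å shorter than the calculated value. The other forming bond shows a C8-C4 distance of 2.11 Å. The forecast of 2.30 Å for C8-C4 is 0.19 Å longer than the calculated value. The forecast that C9-C3 would be the shorter forming bond does not hold: C8-C4 is the shorter one. The finished ring has a C9-C3 distance of 1.54 Å at the product end of the path and a C8-C4 distance of 1.54 Å.

The distances alone leave open how much bonding has built up between these atoms. The bond orders are of Wiberg's kind, in the IAO basis and the charges are IAO charges, at B3LYP-D3(BJ)/def2-SVP. The bond order of C9-C3 at the transition state, 0.30, is smaller than that of C8-C4, 0.43. The framework of partner A shows a C2-C5 bond order of 1.39 at the transition state, a C9-C2 bond order of 1.53 and a C5-C8 bond order of 1.41, and partner B shows a C3-C4 bond order of 1.39. Charge moves as well: partner A has given up 0.06 e of charge at the transition state, and partner B has taken up 0.06 e of charge at the transition state.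

The two forming bonds have a synchronicity of 0.83 at the transition state. C9-C3 stands at 30% of its change in bond order at the transition state, and C8-C4 stands at 43% of its change in bond order. On average the two forming bonds stand at 37% of their change in bond order. The blind forecast that the transition state would be early holds: this is an early transition state.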